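`C1CC[CH:3]=[C:1]([CH:9]=[CH2:2])C1.c1ccc([CH:7]=[S:4])cc1`

The drawing itself shows what sits at the reacting atoms, with a phenyl group on C7 and a carbon ring that links C3 with C1: `C1CC[CH:3]=[C:1]([CH:9]=[CH2:2])C1.c1ccc([CH:7]=[S:4])cc1>>c1ccc([C@@H:7]2[C@H:3]3CCCC[C:1]3=[CH:9][CH2:2][S:4]2)cc1`. The step drawn here, read from left to right, is a hetero-Diels-Alder reaction of a diene with a thiocarbonyl compound. The diene is `[CH2:2]=[CH:9][C:1]1=[CH:3]CCCC1`, a ring of six carbon atoms that holds the double bond C3-C1 and carries a vinyl group on C1. That vinyl group consists of C9, which bears one hydrogen, and C2, a methylene end. C3 bears one hydrogen and one ring methylene group, whereas C1 bears no hydrogen and has C3, C9 and a ring methylene group as its neighbours. The partner of the diene is `[S:4]=[CH:7]c1ccccc1`, in which C7 bears the phenyl group and one hydrogen and is doubly bonded to S4, a sulfur atom with no other substituent. The product is `[CH:9]1=[C:1]2CCCC[C@@H:3]2[C@@H:7](c2ccccc2)[S:4][CH2:2]1`, a bicyclic molecule. Its new ring has six members, C7, C3, C1, C9, C2 and S4, and shares the bond C3-C1 with the carbocycle of the diene. Two bonds form: C3-C7 joins the ring carbon of the diene to the phenyl-bearing carbon, and C2-S4 joins the methylene end to sulfur. Of the double bonds on the left, C3-C1, C9-C2 and C7-S4 each drops to a single bond, and C1-C9 rises to a double bond. C3 and C7 are both drawn with a defined configuration in the product. All energies are electronic energies in the gas phase; reaction energies are differences between the separate, relaxed molecules of the two sides; the geometries come from B3LYP-D3(BJ)/def2-SVP and stay the same at both levels. From B3LYP-D3(BJ)/def2-SVP to ωB97M-V/def2-TZVP this step's reaction energy goes from -36.0 kcal/mol to -39.8 kcal/mol: the reaction energy shifts by -3.8 kcal/mol. Over 160 counted steps of this class, the median shift is -3.8 kcal/mol and eight of ten fall between -5.9 kcal/mol and -1.6 kcal/mol; this step, one of those counted, lies inside that span. For a further step in this class, take 3.8 kcal/mol off the value at B3LYP-D3(BJ)/def2-SVP, and the result estimates that step's reaction energy at ωB97M-V/def2-TZVP, give or take 2.2 kcal/mol (how far that span reaches from its median); the margin is on the shift between the two levels alone, not on how accurate either level is; a margin of more than half the median (2.2 kcal/mol on 3.8 kcal/mol) leaves the sign of the shift settled in eight cases of ten and its size open between -5.9 kcal/mol and -1.6 kcal/mol: what carries over is which way, not how far. Worked on this step, -36.0 kcal/mol less 3.8 kcal/mol makes -39.8 kcal/mol: the value at ωB97M-V/def2-TZVP, to the tenth; taken over unchanged, the value at B3LYP-D3(BJ)/def2-SVP would lie 3.8 kcal/mol from the one at ωB97M-V/def2-TZVP.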